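Let us start with what the forecaster has on the board and what it lacks. It has the two drawn structures, the list of bonds that change, the method and the medium. It has no energy, no distance and no bond order from any calculation. The open chain is `[H]/[N:4]=[N:8]/C(N)(N)N[C:5](=O)[NH2:1]`, and the ring it turns into is `NC1(N)N[C:5](=O)[NH:4][N:8]1[NH2:1]`.

We read the drawing together. In the chain, N4 carries a hydrogen and is doubly bonded to N8, and N8 sits on the carbon that bears two amino groups. That same carbon is linked through a nitrogen to the carbonyl carbon C5, and C5 carries the amino group N1. In the product a five-membered ring is drawn. C5-N4 forms and makes the ring. C5-N1 breaks, and N1-N8 forms, so the amino group ends up on N8, outside the ring. The bond N8-N4 drops to a single bond. The reacting atoms C5, N1, N8 and N4 make a ring of four atoms at the transition state.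

Now the reasoning from the structures alone. The forecaster pictured the amino group bridging C5 and N8 while N4 swings in toward C5. It reasoned that such a tightly constrained cyclic arrangement should cost a good deal of energy. It argued that the urea fragment would give up the stabilisation of its C5-N1 bond, and that the diazene would give up its double bond. The forecaster judged the new nitrogen-nitrogen single bond to be weak, so it expected the product to lie above the reactant. An energy-consuming step through a constrained transition state should, it concluded, have a high barrier.

On the geometry, the forecaster reasoned that C5 should already be rehybridising as N4 approaches, so it expected C5-N1 to be well stretched at the top. It expected N1-N8 to stand at a slightly shorter distance than that, since it thought the capture by N8 would keep close pace with the departure from C5. For the position of the top, the forecaster argued that the product-like geometry would have to be assembled before the new bonds could pay back, so it expected a late transition state.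

We turn to the computed structure, and we take the bond that has to go as our starting question. The chain begins with C5-N1 measuring 1.38 Å at the reactant end of the path. At the saddle point we find C5-N1 measuring 1.77 Å at the transition state. On that stretch: the forecast of 1.98 Å for C5-N1 came out 0.21 Å too long.

Next we ask where the amino group stands with respect to its new partner. The optimised saddle point has N1-N8 measuring 1.87 Å, on the way to N1-N8 measuring 1.42 Å at the product end of the path. The blind forecast of 1.90 Å for N1-N8 at the transition state came out 0.03 Å too long, which counts as a hit. The guess that N1-N8 would be slightly shorter than C5-N1 does not hold, however: at the transition state it is the longer of the two.

The ring-closing contact completes the four-atom array. It comes out as C5-N4 measuring 1.68 Å, against C5-N4 measuring 1.40 Å at the product end of the path.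

Distances tell us where the atoms are; for how much bonding there is we need another measure. A word on terms: by bond order is meant the Wiberg bond order in the IAO basis, by charge the IAO charge, at B3LYP-D3(BJ)/def2-SVP. With that in hand, C5-N4 has covered 59% of the way to its product bond order at the transition state, and N1-N8 has covered 57% of the way to its product bond order. For the bond to the carbonyl carbon that is being given up, C5-N1 has covered 51% of the way to its product bond order. The old double bond of the diazene shows a bond order of 1.34 for N8-N4. Over the whole array, the three forming and breaking bonds have made 56% of their change in bond order on average, and we note a synchronicity of 0.96 at the transition state. As for where the top sits on the path, the blind forecast that the transition state would be late does not hold: the transition state is central.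

What remains is the height of the climb. Our convention for energies: what follows is electronic energy at M06-2X/def2-TZVP on geometries from B3LYP-D3(BJ)/def2-SVP in the gas phase wherever nothing else is named, with each barrier counted from the minimum at the reactant end of the path. Between the two ends, the calculation gives a 5.0 kcal/mol reaction energy in electronic energy between the minima at the two ends of the path at M06-2X/def2-TZVP//B3LYP-D3(BJ)/def2-SVP in the gas phase. For the passage over the four-atom array we get a barrier in electronic energy above the minimum at the reactant end of the path at M06-2X/def2-TZVP//B3LYP-D3(BJ)/def2-SVP in the gas phase that comes to 73.4 kcal/mol. Set against this number, the blind forecast of 52.0 kcal/mol for the barrier in electronic energy above the minimum at the reactant end of the path at M06-2X/def2-TZVP//B3LYP-D3(BJ)/def2-SVP in the gas phase came out 21.4 kcal/mol too low.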